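`COc1ccc([C:2]2=[CH:6][C@@H:5]3[O:3][C:11](=O)[C@@:10]2(F)[CH:4]=[CH:1]3)cc1`

Look at what hangs on the reacting atoms. C10 carries a fluorine and sits next to C2, which carries the methoxyphenyl ring. C10 also holds C11, the carbonyl carbon of the bridge, and C11 is joined to O3. O3 sits on C5, the other bridgehead, which carries one hydrogen. C10 and C5 are linked by three bridges: C2 with C6, C4 with C1, and C11 with O3.

The reaction as drawn is `COc1ccc([C:2]2=[CH:6][C@@H:5]3[O:3][C:11](=O)[C@@:10]2(F)[CH:4]=[CH:1]3)cc1>>O=[C:11]=[O:3].COc1ccc(-[c:2]2[c:10](F)[cH:4][cH:1][cH:5][cH:6]2)cc1`. C10-C11 and C5-O3 break, carbon dioxide leaves, and the six-membered carbon ring ends up as a benzene ring. The step drawn here, read from left to right, is a retro-Diels-Alder loss of carbon dioxide from the bicyclic adduct of a 2-pyrone and an alkyne.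

The forecaster reasoned that the benzene ring and free carbon dioxide should both be very stable. It concluded that the reaction energy should be strongly downhill. The forecaster reasoned that losing a robust small molecule while a benzene ring forms should make the step easy. It reasoned that stretching two single bonds at once should still cost energy. It expected the fluorine on C10 to weaken C10-C11 somewhat. It expected the methoxyphenyl ring on C2 to help the growing conjugation.

What follows is electronic energy at ωB97M-V/def2-TZVP on geometries from B3LYP-D3(BJ)/def2-SVP in the gas phase wherever nothing else is named, with each barrier counted from the reactant at its lowest located minimum. The climb of this step comes to a barrier of 16.9 kcal/mol in electronic energy above the reactant at its lowest located minimum at ωB97M-V/def2-TZVP//B3LYP-D3(BJ)/def2-SVP in the gas phase. The blind forecast of 27.0 kcal/mol for the barrier in electronic energy above the reactant at its lowest located minimum at ωB97M-V/def2-TZVP//B3LYP-D3(BJ)/def2-SVP in the gas phase lies 10.1 kcal/mol over the calculated value.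

Now the kinds of energy. Counting zero-point energy, the step shows a barrier of 15.3 kcal/mol in electronic energy with zero-point energy above the reactant at its lowest located minimum at ωB97M-V/def2-TZVP//B3LYP-D3(BJ)/def2-SVP in the gas phase. Enthalpy gives a barrier of 15.4 kcal/mol in enthalpy above the reactant at its lowest located minimum at ωB97M-V/def2-TZVP//B3LYP-D3(BJ)/def2-SVP in the gas phase. Next comes the quantity that sets the rate of a step at a given temperature. In free energy the step shows a barrier of 15.3 kcal/mol in free energy (harmonic, 1 atm) above the reactant at its lowest located minimum at ωB97M-V/def2-TZVP//B3LYP-D3(BJ)/def2-SVP in the gas phase. At the other standard state it shows a barrier of 15.3 kcal/mol in free energy (harmonic, 1 M) above the reactant at its lowest located minimum at ωB97M-V/def2-TZVP//B3LYP-D3(BJ)/def2-SVP in the gas phase. With the low modes treated differently, the calculation has a barrier of 15.2 kcal/mol in free energy (low modes after Grimme, 1 atm) above the reactant at its lowest located minimum at ωB97M-V/def2-TZVP//B3LYP-D3(BJ)/def2-SVP in the gas phase. The same treatment at the other standard state gives a barrier of 15.2 kcal/mol in free energy (low modes after Grimme, 1 M) above the reactant at its lowest located minimum at ωB97M-V/def2-TZVP//B3LYP-D3(BJ)/def2-SVP in the gas phase. Going from electronic energy to free energy (low modes after Grimme, 1 M) at B3LYP-D3(BJ)/def2-SVP in the gas phase lowers the barrier, counted from the reactant at its lowest located minimum, by 1.7 kcal/mol.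

Next come other methods on the same structures. With the saddle point and the minima on both sides kept as optimised at B3LYP-D3(BJ)/def2-SVP, the barrier in electronic energy above the reactant at its lowest located minimum in the gas phase comes to 11.8 kcal/mol at B3LYP-D3(BJ)/def2-SVP, 11.8 kcal/mol at B3LYP/6-31G(d), 17.0 kcal/mol at M06-2X/6-311+G(d,p), 17.3 kcal/mol at M06-2X/def2-TZVP and 16.9 kcal/mol at ωB97M-V/def2-TZVP. Taken one at a time, in electronic energy in the gas phase, the change from B3LYP-D3(BJ)/def2-SVP to B3LYP/6-31G(d)//B3LYP-D3(BJ)/def2-SVP moves the barrier, counted from the reactant at its lowest located minimum, by 0.0 kcal/mol, which counts as about the same. Next, in electronic energy in the gas phase, the change from B3LYP-D3(BJ)/def2-SVP to M06-2X/6-311+G(d,p)//B3LYP-D3(BJ)/def2-SVP raises the barrier, counted from the reactant at its lowest located minimum, by 5.2 kcal/mol. The last of these: in electronic energy in the gas phase, the change from B3LYP-D3(BJ)/def2-SVP to M06-2X/def2-TZVP//B3LYP-D3(BJ)/def2-SVP raises the barrier, counted from the reactant at its lowest located minimum, by 5.5 kcal/mol.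

Solvent comes at the end of this list. For acetonitrile, going from the gas phase to a conductor-like polarizable continuum model of acetonitrile at B3LYP-D3(BJ)/def2-SVP, in electronic energy, lowers the barrier, counted from the reactant at its lowest located minimum, by 1.2 kcal/mol. With the second acetonitrile model, going from the gas phase to the SMD (solvation model based on density) continuum model of acetonitrile at B3LYP-D3(BJ)/def2-SVP, in electronic energy, moves the barrier, counted from the reactant at its lowest located minimum, by 0.9 kcal/mol, which counts as about the same. For toluene, going from the gas phase to a conductor-like polarizable continuum model of toluene at B3LYP-D3(BJ)/def2-SVP, in electronic energy, moves the barrier, counted from the reactant at its lowest located minimum, by 0.6 kcal/mol, which counts as about the same. The second toluene model is the last case: going from the gas phase to the SMD (solvation model based on density) continuum model of toluene at B3LYP-D3(BJ)/def2-SVP, in electronic energy, moves the barrier, counted from the reactant at its lowest located minimum, by 0.4 kcal/mol, which counts as about the same.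

Now to where the step leads. The path ends at a reaction energy of -49.8 kcal/mol in electronic energy between the minima at the two ends of the path at ωB97M-V/def2-TZVP//B3LYP-D3(BJ)/def2-SVP in the gas phase. The geometry's own method gives a reaction energy of -55.0 kcal/mol in electronic energy between the minima at the two ends of the path at B3LYP-D3(BJ)/def2-SVP in the gas phase. The products, once apart, show a reaction energy of -46.5 kcal/mol in electronic energy between the separate, relaxed molecules of the two sides at ωB97M-V/def2-TZVP//B3LYP-D3(BJ)/def2-SVP in the gas phase. The blind forecast of -46.0 kcal/mol for the reaction energy in electronic energy between the separate, relaxed molecules of the two sides at ωB97M-V/def2-TZVP//B3LYP-D3(BJ)/def2-SVP in the gas phase lies 0.5 kcal/mol over the calculated value and counts as a hit.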